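`COC(=O)C[CH2:7][N+:6]#[C-:2]`

One bond has to be made, C7-C2, and one has to be broken, C7-N6, in this reaction: `COC(=O)C[CH2:7][N+:6]#[C-:2]>>COC(=O)C[CH2:7][C:2]#[N:6]`.

The step drawn here, read from left to right, is a rearrangement of an isocyanide to a nitrile.

The starting material, `[C-:2]#[N+:6][CH2:7]CC(=O)OC`, is a methyl ester. Its carbonyl carbon bears a double-bonded oxygen and a methoxy group, and it is also joined to a chain of two methylene groups. The isocyanide group stands at the end of that chain. C7 is the methylene carbon bonded to the nitrogen: it carries two hydrogens, the bond to N6, and a bond to the other methylene carbon. N6 has two neighbours, C7 on one side and C2 on the other, with a triple bond to C2. As drawn, N6 bears a formal plus charge and C2 a formal minus charge, and the molecule as a whole is neutral. C2 is the terminal atom of the group, with no hydrogen and no other neighbour.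

Three atoms take part, and both bond changes fall on C7. No bond of the ester group stands among those that change, and neither do the hydrogens on C7. One molecule goes in and one comes out, with the same atoms on both sides. The pair of atoms N6 and C2 stays joined by its triple bond; what differs is which of the two is attached to the chain.

In the product, `COC(=O)C[CH2:7][C:2]#[N:6]`, the new bond is C7-C2. C2 now bears C7 and N6, N6 is the terminal atom, and neither carries a formal charge. The chain now runs through carbon alone, four carbons from the carbonyl carbon to C2, and ends in a cyano group.

Both barriers count from the reactant at its lowest located minimum, at B3LYP-D3(BJ)/def2-SVP, with geometries and harmonic frequencies of that level, as an ideal gas at 298.15 K and 1 atm; in this class one molecule passes through the saddle point.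

From electronic to Gibbs free energy a barrier adds three changes: zero-point energy, thermal enthalpy, and entropy times minus the temperature.

This reaction's barrier: 43.8 kcal/mol in electronic energy, 42.0 kcal/mol in free energy; the correction is -1.8 kcal/mol.

Over 192 counted reactions of the class: a median of -1.5 kcal/mol, -1.9 kcal/mol to -1.3 kcal/mol for four in five; here it lies inside that range.

What to try on a further reaction of the class: take off 1.5 kcal/mol, allow a margin of 0.4 kcal/mol; at least four cases in five stayed inside that.

Here: 43.8 kcal/mol less 1.5 kcal/mol leaves 42.3 kcal/mol, against 42.0 kcal/mol computed: 0.3 kcal/mol apart, inside the margin.

How often such an estimate holds was counted on some computed cases of the class; for further cases it may hold less often.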